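`COC(=O)[C@H:2]1[CH2:7][C:4](=O)[O:8]1>>COC(=O)[CH:2]=[CH2:7].O=[C:4]=[O:8]`

`O=[C:4]1[CH2:7][C@H:2](c2ccncc2)[O:8]1>>O=[C:4]=[O:8].c1cc([CH:2]=[CH2:7])ccn1`

The two reactions drawn here belong to one class: read from left to right, each is a loss of carbon dioxide from a beta-lactone ([2+2] cycloreversion to an alkene).

The single change between the two structures is the group on C2: the methoxycarbonyl member carries a methyl ester group there, joined through its carbonyl carbon, and the 4-pyridyl member carries a pyridine ring, joined through the ring carbon opposite the ring nitrogen. Each reactant contains a four-membered lactone ring of three carbon atoms and one oxygen atom. In both members, C2 holds one hydrogen and is bonded to the ring oxygen O8 and to the methylene carbon C7; C7 is bonded to the carbonyl carbon C4, and C4 closes the ring to O8. The bond changes are the same for both members. C7-C4 breaks and C2-O8 breaks, and no bond forms between atoms that were unbonded. C7-C2 rises to a double bond, and O8-C4 rises to a double bond. The varied group stands directly on C2, an atom that loses a bond. C4, O8 and the carbonyl oxygen on C4 leave as carbon dioxide. C2 and C7 remain as the alkene, a terminal vinyl unit bearing the ester group in the methoxycarbonyl member and the pyridine ring in the 4-pyridyl member.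

The geometries come from B3LYP-D3(BJ)/def2-SVP for both levels; no lower barrier is named where the two lie within 1.0 kcal/mol; electronic energy and the gas phase apply to every barrier here; both members' barriers are counted from the reactant at its lowest located minimum.

At B3LYP/def2-SVP one finds a barrier of 39.6 kcal/mol for the methoxycarbonyl member and of 35.9 kcal/mol for the 4-pyridyl member: the 4-pyridyl member has the lower barrier, by 3.7 kcal/mol.

For the methoxycarbonyl member the barrier at B3LYP-D3(BJ)/def2-SVP is 39.0 kcal/mol, for the 4-pyridyl member it is 35.2 kcal/mol, a gap of 3.8 kcal/mol with the 4-pyridyl member as the lower.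

From B3LYP/def2-SVP to B3LYP-D3(BJ)/def2-SVP the methoxycarbonyl member's barrier moves by -0.6 kcal/mol and the 4-pyridyl member's by -0.7 kcal/mol; the gap between the two, counted as the 4-pyridyl member's barrier less the methoxycarbonyl member's, changes from -3.7 kcal/mol to -3.8 kcal/mol, by 0.1 kcal/mol.

For the 196 pairs counted in this class, which 106 reactions make up, a barrier's move has a median size of 0.7 kcal/mol, a gap's move one of 0.2 kcal/mol, and eight of ten gaps move by no more than 0.4 kcal/mol; among the 147 pairs with a called gap at B3LYP/def2-SVP the order is the same at B3LYP-D3(BJ)/def2-SVP for 144, the other way round for none and too close to call for 3; this pair is among those counted.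

With a further pair of the class in view, the estimate of the gap at B3LYP-D3(BJ)/def2-SVP is the gap at B3LYP/def2-SVP, to within 0.4 kcal/mol in eight cases of ten; a single barrier is another matter: its median move, 0.7 kcal/mol, is at least twice the gap's, 0.2 kcal/mol; how true either level is lies outside these numbers.

This pair's gap moves by 0.1 kcal/mol, within the allowance of 0.4 kcal/mol; the pair's order holds: the 4-pyridyl member has the lower barrier at B3LYP/def2-SVP and at B3LYP-D3(BJ)/def2-SVP.

How often such an estimate holds was counted on some computed cases of the class; for further cases it may hold less often.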